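The reactant as drawn carries an acetyl group on one oxygen and a trifluoromethyl group on the carbon that bears the other oxygen: `C[C:3](=O)[O:2]/[C:5](C)=[C:4](/CC#N)[C:8](C(F)(F)F)=[O:6]>>C[C:3](=O)[O:6]/[C:8](C(F)(F)F)=[C:4](/CC#N)[C:5](C)=[O:2]`. The step drawn here, read from left to right, is a 1,5-shift of an acyl group between the two oxygens of an enol ester of a 1,3-dicarbonyl compound.

In the reactant, the acetyl carbon C3 bears a methyl group and a carbonyl oxygen, and it is joined to O2. O2 is the ester oxygen on C5, and C5 also bears a methyl group. C5 is double-bonded to C4, the middle carbon of the chain. C4 bears a methylene group that carries a cyano group, and it is singly bonded to C8. C8 is a ketone carbon: it bears the trifluoromethyl group and is double-bonded to O6. The chain O2, C5, C4, C8, O6 thus links the oxygen that holds the acetyl group to the ketone oxygen through three carbons. As drawn, O2 and C8 stand cis across the double bond between C5 and C4, and the methylene group stands cis to the methyl group on C5.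

In this step O6-C3 forms and O2-C3 breaks, and C3 keeps its methyl group and its carbonyl oxygen. Along the chain, C8-C4 rises to a double bond and C5-O2 rises to a double bond, while O6-C8 drops to a single bond and C4-C5 drops to a single bond. The product `C[C:3](=O)[O:6]/[C:8](=[C:4](/CC#N)[C:5](C)=[O:2])C(F)(F)F` has the acetyl group on O6, a new double bond between C8 and C4 with O6 and C5 cis across it, and a methyl ketone at C5 with O2 as its carbonyl oxygen.

Barriers from the reactant at its lowest located minimum, in electronic energy, in the gas phase, on geometries optimised at B3LYP-D3(BJ)/def2-SVP. Between B3LYP-D3(BJ)/def2-SVP and B3LYP-D3(BJ)/def2-TZVP this step's barrier moves by -0.2 kcal/mol: from 12.7 kcal/mol to 12.5 kcal/mol. Over 160 steps of the class, computed alike, that change has a median of -0.1 kcal/mol; its middle eight tenths run from -0.5 kcal/mol to +0.7 kcal/mol: this step lies inside that span. A small median move, -0.1 kcal/mol: on a next step of this class computed alike allow for 0.8 kcal/mol around the barrier at B3LYP-D3(BJ)/def2-SVP with the median added: so near the sum came to the barrier at B3LYP-D3(BJ)/def2-TZVP in eight of ten or more of these steps. For this step too the sum came within the allowance: 12.6 kcal/mol, 0.1 kcal/mol from its barrier at B3LYP-D3(BJ)/def2-TZVP.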